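Start with the atoms that will react. In `COc1cccc(/[CH:1]=[N+:2](/C)[O-:7])c1`, C1 carries a hydrogen and a phenyl ring with a methoxy group at the meta position, and its neighbour N2 carries a methyl group and O7. In `C[C:8]#[C:4]Br`, C4 carries bromine and C8 carries a methyl group.

What do the two molecules make? The reaction as drawn is `COc1cccc(/[CH:1]=[N+:2](/C)[O-:7])c1.C[C:8]#[C:4]Br>>COc1cccc([C@@H:1]2[N:2](C)[O:7][C:8](C)=[C:4]2Br)c1`. C1-C4 forms, O7-C8 forms, and a ring of five atoms closes through C1, N2, O7, C8 and C4. As drawn, from left to right, this step is a 1,3-dipolar cycloaddition of a nitrone to an alkyne.

What should the structures cost and release? The forecaster reasoned that bromine should make C4 a good acceptor for C1, which is probably mistaken, since C1 is itself the nitrone's electrophilic end. It expected some conjugation of the aryl ring with the nitrone to be lost once C1 pyramidalized, and that loss should raise the barrier slightly. The methyl group on C8 was expected to make some contact with O7 and with the methyl group on N2. For the whole step, the forecaster reasoned that trading one alkyne pi bond and the carbon-nitrogen pi bond for two new single bonds should release a great deal of energy. It thought that the lost conjugation and the new ring would take back only part of that.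

How high is the barrier, then? Unless something else is named, barriers are counted from the separated molecules and given in electronic energy, in the gas phase, at ωB97M-V/def2-TZVP//B3LYP-D3(BJ)/def2-SVP. The calculation finds a 14.2 kcal/mol barrier above the separated molecules, in electronic energy at ωB97M-V/def2-TZVP//B3LYP-D3(BJ)/def2-SVP in the gas phase. The blind forecast of 17.0 kcal/mol for the barrier in electronic energy above the separated molecules at ωB97M-V/def2-TZVP//B3LYP-D3(BJ)/def2-SVP in the gas phase lies 2.8 kcal/mol over the calculated value.

Does the kind of energy change that figure? The zero-point correction gives a 14.9 kcal/mol barrier above the separated molecules, in electronic energy with zero-point energy at ωB97M-V/def2-TZVP//B3LYP-D3(BJ)/def2-SVP in the gas phase. At B3LYP-D3(BJ)/def2-SVP in the gas phase, electronic energy with zero-point energy in place of electronic energy moves the barrier, counted from the separated molecules, by 0.7 kcal/mol: the two values count as about the same. Enthalpy brings a 14.6 kcal/mol barrier above the separated molecules, in enthalpy at ωB97M-V/def2-TZVP//B3LYP-D3(BJ)/def2-SVP in the gas phase. At B3LYP-D3(BJ)/def2-SVP in the gas phase, enthalpy in place of electronic energy moves the barrier, counted from the separated molecules, by 0.4 kcal/mol: the two values count as about the same.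

The next kind of energy is free energy, and the same saddle point now stands at a 26.8 kcal/mol barrier above the separated molecules, in free energy (harmonic, 1 atm) at ωB97M-V/def2-TZVP//B3LYP-D3(BJ)/def2-SVP in the gas phase. At B3LYP-D3(BJ)/def2-SVP in the gas phase, free energy (harmonic, 1 atm) in place of electronic energy raises the barrier, counted from the separated molecules, by 12.6 kcal/mol. Treating the low modes after Grimme gives a 27.9 kcal/mol barrier above the separated molecules, in free energy (low modes after Grimme, 1 atm) at ωB97M-V/def2-TZVP//B3LYP-D3(BJ)/def2-SVP in the gas phase.

What remains is the standard state. For dissolved species, the standard state of a free energy is the reference concentration at which each species is counted, by convention the molar one. The harmonic treatment on that footing gives a 24.9 kcal/mol barrier above the separated molecules, in free energy (harmonic, 1 M) at ωB97M-V/def2-TZVP//B3LYP-D3(BJ)/def2-SVP in the gas phase. The Grimme treatment on the same footing gives a 26.0 kcal/mol barrier above the separated molecules, in free energy (low modes after Grimme, 1 M) at ωB97M-V/def2-TZVP//B3LYP-D3(BJ)/def2-SVP in the gas phase.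

What does the level of theory do? One set of structures, the saddle point and the minima on both sides as optimised at B3LYP-D3(BJ)/def2-SVP, gives a barrier in electronic energy above the separated molecules in the gas phase of 9.8 kcal/mol at B3LYP-D3(BJ)/def2-SVP, 9.4 kcal/mol at PBE0-D3(BJ)/def2-SVP, 12.9 kcal/mol at ωB97X-D/def2-SVP and 14.2 kcal/mol at ωB97M-V/def2-TZVP. Taking the two functionals with the small basis in turn, from B3LYP-D3(BJ)/def2-SVP to PBE0-D3(BJ)/def2-SVP//B3LYP-D3(BJ)/def2-SVP the barrier, counted from the separated molecules, moves by 0.4 kcal/mol: the two values count as about the same; both barriers are in electronic energy in the gas phase. For the second of them, from B3LYP-D3(BJ)/def2-SVP to ωB97X-D/def2-SVP//B3LYP-D3(BJ)/def2-SVP the barrier, counted from the separated molecules, rises by 3.1 kcal/mol; both barriers are in electronic energy in the gas phase.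

Where does the step lead? The path ends with a reaction energy that comes to -45.5 kcal/mol between the minima at the two ends of the path, in electronic energy at ωB97M-V/def2-TZVP//B3LYP-D3(BJ)/def2-SVP in the gas phase. The geometry's own level gives a reaction energy that comes to -39.3 kcal/mol between the minima at the two ends of the path, in electronic energy at B3LYP-D3(BJ)/def2-SVP in the gas phase. The separated species give a reaction energy that comes to -52.2 kcal/mol between the separate, relaxed molecules of the two sides, in electronic energy at ωB97M-V/def2-TZVP//B3LYP-D3(BJ)/def2-SVP in the gas phase. On the energy of the whole step, the blind forecast of -38.0 kcal/mol for the reaction energy in electronic energy between the separate, relaxed molecules of the two sides at ωB97M-V/def2-TZVP//B3LYP-D3(BJ)/def2-SVP in the gas phase lies 14.2 kcal/mol over the calculated value.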